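When people quote the barrier of this step, which number do they mean, given that one saddle point seems to carry several?

In `C[C:5](=[O:3])/[CH:4]=[CH:2]/C(F)(F)F.[CH2:7]=[CH2:1]>>C[C:5]1=[CH:4][C@@H:2](C(F)(F)F)[CH2:7][CH2:1][O:3]1`, two bonds have to be made, C2-C7 and O3-C1. As drawn, no bond breaks outright: C5-O3 drops to a single bond, C2-C4 drops to a single bond, C7-C1 drops to a single bond, and C4-C5 rises to a double bond. Look at the chain O3, C5, C4, C2 in `C[C:5](=[O:3])/[CH:4]=[CH:2]/C(F)(F)F`: the methyl group stands on C5 and the trifluoromethyl group on C2. The atoms C1 and C7 of `C=C` bridge the two ends of that chain, so a ring closes. The product, `CC1=C[C@@H](C(F)(F)F)CCO1`, is a six-membered ring with one oxygen atom in it. As drawn, from left to right, this step is a hetero-Diels-Alder reaction of a heterodiene with an alkene.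

Now to your question. How high is the pass between the separated molecules and this ring? Does that figure move when we count a different kind of energy? Does it move when we keep the structures and change the method? Let us take these one at a time, and keep in mind that every number below belongs to one and the same saddle point.

First the convention: energies are given in electronic energy at ωB97M-V/def2-TZVP//B3LYP-D3(BJ)/def2-SVP in the gas phase and a barrier is counted from the separated molecules, unless something else is named. On that footing, the step has a 24.6 kcal/mol barrier at ωB97M-V/def2-TZVP//B3LYP-D3(BJ)/def2-SVP in the gas phase, in electronic energy, above the separated molecules.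

Now we walk through the kinds of energy. Zero-point energy is the vibrational energy that a molecule keeps even in its lowest state. With that term included, the calculation arrives at a 26.8 kcal/mol barrier at ωB97M-V/def2-TZVP//B3LYP-D3(BJ)/def2-SVP in the gas phase, in electronic energy with zero-point energy, above the separated molecules. For enthalpy, the step shows a 25.5 kcal/mol barrier at ωB97M-V/def2-TZVP//B3LYP-D3(BJ)/def2-SVP in the gas phase, in enthalpy, above the separated molecules. Free energy comes next, and here the calculation has a 38.5 kcal/mol barrier at ωB97M-V/def2-TZVP//B3LYP-D3(BJ)/def2-SVP in the gas phase, in free energy (harmonic, 1 atm), above the separated molecules. Change the treatment of the low modes and the step shows a 38.6 kcal/mol barrier at ωB97M-V/def2-TZVP//B3LYP-D3(BJ)/def2-SVP in the gas phase, in free energy (low modes after Grimme, 1 atm), above the separated molecules. Then comes the standard state, which brings a 36.6 kcal/mol barrier at ωB97M-V/def2-TZVP//B3LYP-D3(BJ)/def2-SVP in the gas phase, in free energy (harmonic, 1 M), above the separated molecules. With both choices made, the step has a 36.7 kcal/mol barrier at ωB97M-V/def2-TZVP//B3LYP-D3(BJ)/def2-SVP in the gas phase, in free energy (low modes after Grimme, 1 M), above the separated molecules.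

Next, go back to electronic energy and leave the geometries alone. Level after level on the same structures (the saddle point and the minima on both sides, from B3LYP-D3(BJ)/def2-SVP), the barrier in electronic energy above the separated molecules in the gas phase reads 17.1 kcal/mol at B3LYP-D3(BJ)/def2-SVP, 21.0 kcal/mol at B3LYP-D3(BJ)/def2-TZVP, 19.9 kcal/mol at M06-2X/6-31G(d), 21.6 kcal/mol at ωB97X-D/def2-SVP and 24.6 kcal/mol at ωB97M-V/def2-TZVP.

Each of these can also be set against the level that supplied the geometries. For the first comparison, in electronic energy in the gas phase, the change from B3LYP-D3(BJ)/def2-SVP to B3LYP-D3(BJ)/def2-TZVP//B3LYP-D3(BJ)/def2-SVP raises the barrier, counted from the separated molecules, by 3.9 kcal/mol. For the second, in electronic energy in the gas phase, the change from B3LYP-D3(BJ)/def2-SVP to M06-2X/6-31G(d)//B3LYP-D3(BJ)/def2-SVP raises the barrier, counted from the separated molecules, by 2.8 kcal/mol. For the third, in electronic energy in the gas phase, the change from B3LYP-D3(BJ)/def2-SVP to ωB97X-D/def2-SVP//B3LYP-D3(BJ)/def2-SVP raises the barrier, counted from the separated molecules, by 4.5 kcal/mol.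

Where does the step lead, once the ring has closed? The path has a reaction energy of -32.2 kcal/mol at B3LYP-D3(BJ)/def2-SVP in the gas phase, in electronic energy, between the minima at the two ends of the path. It also has a reaction energy of -32.8 kcal/mol at ωB97M-V/def2-TZVP//B3LYP-D3(BJ)/def2-SVP in the gas phase, in electronic energy, between the minima at the two ends of the path.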